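What happens to this sulfur ring when it opens, and how high is the barrier?

Begin with the groups on and beside the reacting atoms, as the drawing gives them: `COC(OC)[C:4]1=[CH:1][C:2](C)(C)[S:8][CH:6]=[CH:9]1>>COC(OC)/[C:4]([CH:1]=[C:2](C)C)=[CH:9]/[CH:6]=[S:8]`. C2 carries two methyl groups and is bonded to S8, while C6, the other ring neighbour of S8, carries one hydrogen. C1, next to C2, also carries one hydrogen, and so does C9, next to C6. C4 lies between C1 and C9 and bears the dimethoxymethyl group, a carbon with one hydrogen and two methoxy groups.

As drawn, from left to right, this step is a six-electron ring opening of a 2H-thiopyran, in which the bond from sulfur to the saturated ring carbon breaks, to an open-chain thiocarbonyl compound with a cis middle double bond.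

The reactant is a six-membered ring of five carbons and one sulfur, with double bonds at C1-C4 and C9-C6. S8-C2 breaks, and the ring is gone. C1-C4 drops to a single bond, and C9-C6 drops to a single bond. C2-C1 rises to a double bond, leaving C2 with its two methyl groups at the end of the chain. C4-C9 rises to a double bond in the middle of the chain. S8-C6 rises to a double bond, leaving S8 bonded to C6 alone as the sulfur of a thiocarbonyl group.

Counted from the reactant at its lowest located minimum: electronic energies, gas phase, geometries from B3LYP-D3(BJ)/def2-SVP throughout.

+0.4 kcal/mol: by so much this step's barrier moves from B3LYP-D3(BJ)/def2-SVP, 22.1 kcal/mol, to B3LYP-D3(BJ)/def2-TZVP, 22.5 kcal/mol.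

Over 290 steps of the class, computed alike, that change has a median of +0.3 kcal/mol; its middle eight tenths run from +0.1 kcal/mol to +0.7 kcal/mol: this step lies inside that span.

In the median the class hardly moves, by +0.3 kcal/mol: what matters is the allowance; for a next step of this class computed alike, add the class's median to its barrier at B3LYP-D3(BJ)/def2-SVP and allow 0.4 kcal/mol either way for the barrier at B3LYP-D3(BJ)/def2-TZVP: no fewer than eight of ten counted steps lay within the allowance.

Left as it stands, this step's 22.1 kcal/mol at B3LYP-D3(BJ)/def2-SVP lies 0.4 kcal/mol from its barrier at B3LYP-D3(BJ)/def2-TZVP; the sum comes to 22.4 kcal/mol with the median, 0.1 kcal/mol away: within the allowance.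

This step is itself among the 290 steps counted. On the same geometries the more reliable ωB97M-V/def2-TZVP gives this step a barrier of 30.4 kcal/mol.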